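`CC(=O)[N-:2][N+:9](C)=[CH2:8].O=C[CH:7]=[CH2:3]`

Same in both reactions: the partner `[CH2:8]=[N+:9](C)[N-:2]C(C)=O`, with N2 bearing the acetyl group and a negative formal charge, N9 bearing a methyl group and a positive one, and C8 as the methylene end, doubly bonded to N9. Also the same: an alkene with C3 as its bare methylene end and C7 as the carbon that holds the varied group. Formyl member: `CC(=O)[N-:2][N+:9](C)=[CH2:8].O=C[CH:7]=[CH2:3]>>CC(=O)[N:2]1[N:9](C)[CH2:8][CH2:3][C@H:7]1C=O`, with `C=CC=O` as the alkene. The methyl member takes `C=CC` in its place.

Two bonds form, C8-C3 and N2-C7. C8-N9 drops to a single bond, and C3-C7 drops to a single bond. The product is a five-membered ring with its two nitrogens adjacent, and both formal charges are gone. The one change, formyl against methyl, sits directly on C7, an atom that gains a bond. C3, bonded to C7, is the next atom along and gains the other new bond.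

Open questions. How high is the barrier in each member? Does the group on C7 touch the bond at C7 alone, or C8-C3 at the neighbouring carbon as well? Where does each step end?

Energies now: barriers are counted from the separated molecules; unless something else is named they are given in electronic energy, in the gas phase, at ωB97M-V/def2-TZVP//B3LYP-D3(BJ)/def2-SVP. In the calculation, from the methyl member to the formyl member the barrier in electronic energy above the separated molecules at ωB97M-V/def2-TZVP//B3LYP-D3(BJ)/def2-SVP in the gas phase goes down by 5.4 kcal/mol, from 12.7 kcal/mol to 7.3 kcal/mol.

On to the transition states. The formyl member's is endo and s-cis, the methyl member's is endo. The group stands on C7. The bond to look at next is N2-C7. At these two structures, N2-C7 at the transition state of the formyl member, 2.46 Å, is longer than that bond at the transition state of the methyl member, 2.34 Å. Bond orders come next, and the bond orders are of Wiberg's kind, in the IAO basis, at B3LYP-D3(BJ)/def2-SVP. How much of its change has N2-C7 made? Computed, the share of its change in bond order that N2-C7 has made at the transition state of the formyl member, 17%, is smaller than that at the transition state of the methyl member, 26%.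

Now the other new bond, at C3. For its length, C8-C3 at the transition state of the methyl member, 2.21 Å, is longer than that bond at the transition state of the formyl member, 2.11 Å. For its bond order, the share of its change in bond order that C8-C3 has made at the transition state of the methyl member, 36%, and that at the transition state of the formyl member, 40%, are about the same. Which of the two new bonds is further along in the formyl member? The optimised structure answers directly: at the transition state of the formyl member, N2-C7 is less advanced than C8-C3. For the position on the path, the transition state is early in both members.

Then the far end of the step, the ring product. The calculation has the reaction energy in electronic energy between the separate, relaxed molecules of the two sides at ωB97M-V/def2-TZVP//B3LYP-D3(BJ)/def2-SVP in the gas phase for the methyl member, -50.9 kcal/mol, is lower than that for the formyl member, -48.7 kcal/mol. A second set of energies for the two barriers sits beside the first, and the barrier in electronic energy above the separated molecules at B3LYP-D3(BJ)/def2-SVP in the gas phase for the methyl member, 7.0 kcal/mol, is higher than that for the formyl member, -0.2 kcal/mol.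

And the N2-C7 distance at the transition state, does it go along with the barrier here?

In this pair the lower barrier in electronic energy above the separated molecules at ωB97M-V/def2-TZVP//B3LYP-D3(BJ)/def2-SVP in the gas phase goes with the longer N2-C7 distance at the transition state.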